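How high is the barrier for this step? I look at the drawing: `C=C(C)[C@@H]1CC[C@H](C)[C@H](CCC(C)=O)[C:1](=[O:6])C1.[RuH:4]<-1<-2<-3<-4<-5<-6([O]CC[NH:3]6C)<-[cH]6[c]1([cH]2[cH]3[c]4([cH]56)C)C(C)C>>C=C(C)[C@@H]1CC[C@H](C)[C@H](CCC(C)=O)[C@@H:1]([OH:6])C1.[Ru:4]1<-2<-3<-4<-5<-6(<-[c]7(C(C)C)[cH]6[cH]2[c]3([cH]5[cH]47)C)[N:3](C)CC[O]1`. I start with the ketone. C1 sits in a cycloheptanone ring and carries O6. Next to C1, the ring holds a side chain that ends in a methyl ketone. The ring also carries a methyl group and an isopropenyl group. Then I turn to the metal. At the start Ru4 bears cymene and an amino alkoxide. Ru4 also holds H4. N3 is bonded to Ru4 and holds H3 and a methyl group. The step is the reduction of a carbonyl group by a ruthenium hydride and the amine bound beside it. I mark the moving atoms. As drawn, C1-H4 and O6-H3 form, and Ru4-H4 and N3-H3 break. Coordinates and energies were computed with a neural network potential, OrbMol v2. I note one thing about the partners. The two drawn molecules form one complex at the start and at the end.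

The forecaster was given the drawing, the kind of step, the method and a note on the starting form, and no number. The forecaster saw the hydride H4 on the metal beside the amine proton H3 and reasoned that the ketone could take both through one compact ring. It judged the cymene ring a strong, electron-rich donor that made H4 fairly hydridic, and it reasoned that the alkoxide arm added further push while the polar N3-H3 bond offered O6 a ready hydrogen bond. The forecaster expected a concerted but uneven transfer, with H4 reaching C1 first and H3 following as O6 gained charge. It judged C1 more hindered than an open ketone, and it expected the side chain, the methyl on N3 and the arene to raise the barrier a little. It still reasoned that a hydrogen-bonded encounter pair at the start kept the electronic climb modest. It weighed the lost metal-hydride and amine bonds against the new carbon-hydrogen and oxygen-hydrogen bonds, counted donation from the amide and alkoxide into the metal and a hydrogen bond from the new alcohol, and still judged the step mildly uphill. From that uphill step it expected a somewhat late saddle for hydride transfer.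

Now I turn to the calculation. Where does the hydride sit? At the transition state the hydride lies nearer to carbon than to the metal but still bridges both, and the proton is on the move. At the transition state C1-H4 stands at 1.23 Å. The guess of 1.50 Å for C1-H4 in the transition structure ended up 0.27 Å too long. At the transition state Ru4-H4 reads 1.96 Å. The guess for Ru4-H4 at the saddle, 1.73 Å, lay 0.23 Å too short. Now I follow H3. O6-H3 comes to 1.38 Å in the transition state, and N3-H3 is 1.15 Å at the transition state. Then I take the ring of moving atoms. At the transition state the angle Ru4-H4-C1 comes to 146°, and at the transition state the angle N3-H3-O6 comes to 169°. At the saddle point O6-C1 stands at 1.33 Å. At the transition state Ru4-N3 reads 2.11 Å. No bond lengths are given for the start and the end, as too few were checked. The energies come next. OrbMol v2 was fitted to ωB97M-V/def2-TZVPD; a small network taught at this level on similar steps corrected the electronic energies. The electronic energies hold no zero-point energy, while a hydrogen moves in this step. The measure is gas-phase electronic energy, from the starting minimum. The step takes a climb of 20.3 kcal/mol to the saddle point. The barrier starts from a single arrangement and conformer of the partners, and a lower one may exist. For the barrier the guess was 9.5 kcal/mol, 10.8 kcal/mol too low. The end lies 4.4 kcal/mol above the start. That leaves 15.9 kcal/mol for the reverse step. For the end minus the start the guess came to 5.0 kcal/mol, 0.6 kcal/mol too high. I keep one last point in view. A stop on the way, at an ion pair in which only the hydride has moved, is not ruled out by this method, and it would mean a second saddle point.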